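What does a reader see first in `[H]/N=C1\[CH-:6][C@@H:3](C#N)[N+:7]1=C`? The forecaster thought at once of a small ring carrying both formal charges, a carbanion at C6 and an iminium nitrogen at N7. Between them sits C3, which bears the cyano group. On the way to `[H]/N=C(\[CH:6]=[CH:3]\C#N)[N:7]=C`, C3-N7 breaks and the ring opens into a neutral chain.

The forecaster reasoned that opening the ring would relieve the small ring, cancel the two formal charges and extend the conjugation. It reasoned that these three gains should make the step release a great deal of energy. The forecaster argued that the cyano group would leave the ring bond at C3 weakened from the start, and that the carbanion at C6 should be placed to push with little reorganisation. From such a driving force it expected a transition state close to the reactant in appearance. The breaking bond should then be only moderately stretched at that point, and the barrier should be small.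

What has to be known before any of this can be weighed? The starting geometry comes first. The optimised ring has C3-N7 at 1.49 Å at the reactant end of the path. How far has that bond stretched at the top of the path? There the computed structure shows C3-N7 at 1.81 Å at the transition state. On this distance, the forecast of 1.90 Å for C3-N7 was 0.09 Å too long, which counts as a hit.

A length alone does not say how much bonding remains, and for that a convention is needed: bond orders are Wiberg bond orders in the IAO basis and charges are IAO charges, at B3LYP-D3(BJ)/def2-SVP. The saddle point has C3-N7 with a bond order of 0.59 at the transition state and C3-C6 with a bond order of 1.21. Where do the electrons of the breaking bond go? On the nitrogen the calculation finds a charge of 0.02 e on N7 at the reactant end of the path and a charge of -0.08 e on N7 at the transition state. Counted against the open chain, C3-N7 has covered 36% of the way to its product bond order. Is there any halt on the way? In the calculation, the path has a single stage. As to where the saddle point lies along that path, the blind forecast that the transition state would be early holds: this is an early transition state.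

Only the energies remain, and they need their frame: unless something else is named, an energy here is an electronic energy at ωB97M-V/def2-TZVP on geometries from B3LYP-D3(BJ)/def2-SVP in the gas phase, and a barrier is counted from the minimum at the reactant end of the path. What separates the two ends? The opening comes with a -45.0 kcal/mol reaction energy in electronic energy between the minima at the two ends of the path at ωB97M-V/def2-TZVP//B3LYP-D3(BJ)/def2-SVP in the gas phase. How high is the climb out of the ring? The computed path has a barrier of 14.4 kcal/mol in electronic energy above the minimum at the reactant end of the path at ωB97M-V/def2-TZVP//B3LYP-D3(BJ)/def2-SVP in the gas phase. The blind forecast of 8.0 kcal/mol for the barrier in electronic energy above the minimum at the reactant end of the path at ωB97M-V/def2-TZVP//B3LYP-D3(BJ)/def2-SVP in the gas phase was 6.4 kcal/mol too low.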